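At the saddle point the bonds change inside a ring of five atoms, and the labels in the reaction as drawn mark them: `COC[N:1]=[N+:2]=[N-:9].COC[C:3](C)=[CH2:8]>>COC[N:1]1[N:2]=[N:9][C@@:3](C)(COC)[CH2:8]1`. N1, N2 and N9 are the three nitrogens of the azide `COC[N:1]=[N+:2]=[N-:9]`, which carries a methoxymethyl group on N1. C3 and C8 are the two carbons of the double bond in `[CH2:8]=[C:3](C)COC`: C8 is the methylene end, and C3 carries a methyl group and a methoxymethyl group. The step drawn here, read from left to right, is a 1,3-dipolar cycloaddition of an azide to an alkene. Two bonds form: N1-C8 is one new bond and N9-C3 the other. C8-C3 drops to a single bond, and N1-N2 drops to a single bond. The product `COC[N:1]1[CH2:8][C@:3](C)(COC)[N:9]=[N:2]1` is a five-membered ring with N2 doubly bonded to N9.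

The saddle point and the minima on both sides were optimised at B3LYP-D3(BJ)/def2-SVP; every other level is a single point on those geometries. For anyone planning around a barrier, the questions are plain. How high is it at that level? What does the dispersion term do to it? How far does the number differ once the basis set changes, and once the functional changes as well? What follows is electronic energy at B3LYP-D3(BJ)/def2-SVP in the gas phase, with each barrier counted from the separated molecules, wherever nothing else is named.

Take the shifts from the geometry's own level in turn. First comes the dispersion term. At B3LYP-D3(BJ)/def2-SVP, in electronic energy, the D3(BJ) dispersion term lowers the barrier, counted from the separated molecules, by 7.7 kcal/mol. Next the basis set changes. Going from B3LYP-D3(BJ)/def2-SVP to B3LYP-D3(BJ)/def2-TZVP//B3LYP-D3(BJ)/def2-SVP, in electronic energy in the gas phase, raises the barrier, counted from the separated molecules, by 4.4 kcal/mol. Then functional and basis set are both new. Going from B3LYP-D3(BJ)/def2-SVP to M06-2X/def2-TZVP//B3LYP-D3(BJ)/def2-SVP, in electronic energy in the gas phase, raises the barrier, counted from the separated molecules, by 8.9 kcal/mol.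

Now the barriers themselves, in the same order. The level that found the saddle point has a barrier that comes to 14.4 kcal/mol in electronic energy above the separated molecules at B3LYP-D3(BJ)/def2-SVP in the gas phase. The first single point yields a barrier that comes to 22.1 kcal/mol in electronic energy above the separated molecules at B3LYP/def2-SVP//B3LYP-D3(BJ)/def2-SVP in the gas phase. The second brings a barrier that comes to 18.8 kcal/mol in electronic energy above the separated molecules at B3LYP-D3(BJ)/def2-TZVP//B3LYP-D3(BJ)/def2-SVP in the gas phase. The third leaves a barrier that comes to 23.3 kcal/mol in electronic energy above the separated molecules at M06-2X/def2-TZVP//B3LYP-D3(BJ)/def2-SVP in the gas phase.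

Now the two ends of the step, azide and alkene apart on one side, the finished ring on the other. The geometry's own level has a reaction energy of -31.8 kcal/mol in electronic energy between the separate, relaxed molecules of the two sides at B3LYP-D3(BJ)/def2-SVP in the gas phase. Next in line stands a reaction energy of -25.2 kcal/mol in electronic energy between the separate, relaxed molecules of the two sides at B3LYP/def2-SVP//B3LYP-D3(BJ)/def2-SVP in the gas phase. After it comes a reaction energy of -24.2 kcal/mol in electronic energy between the separate, relaxed molecules of the two sides at B3LYP-D3(BJ)/def2-TZVP//B3LYP-D3(BJ)/def2-SVP in the gas phase. The series closes with a reaction energy of -31.0 kcal/mol in electronic energy between the separate, relaxed molecules of the two sides at M06-2X/def2-TZVP//B3LYP-D3(BJ)/def2-SVP in the gas phase.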